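We begin at the bond that turns. On the board we draw `[c:5]1([c:6]([cH:7]cc(Cl)c1Cl)-[n:2]1[c:1]([CH3:4])cc(C(=O)O)[c:3]1C(F)(F)F)C`, molecule A, whose N2-C6 links a pyrrole ring to a benzene ring, and `C1(/C(=O)C(=C(N1)C)C(OCC)=O)=C/c1cc[c:13]([CH3:12])[c:16]([c:10]1[CH3:9])-[c:17]1[c:15](ccc[cH:14]1)C(F)([F:11])F`, molecule B, whose C16-C17 links two benzene rings. In each the step is a biaryl-type turn through the plane. The axis of molecule A runs from a ring nitrogen to a ring carbon, and the axis of molecule B runs from ring carbon to ring carbon. Both energies and geometries were obtained with a neural network potential, OrbMol v2. Now we write down the groups that flank each axis. Next to the axis of molecule A, C1 bears a methyl group, C3 bears a trifluoromethyl group, C5 bears a methyl group and C7 bears a hydrogen. Next to the axis of molecule B, C15 bears a trifluoromethyl group, C14 bears a hydrogen, C13 bears a methyl group and C10 bears a methyl group. Both axes carry the same neighbours, but they are shared out differently: in molecule A the trifluoromethyl group shares its ring with a methyl group, and in molecule B it shares its ring with the hydrogen.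

Which groups must pass each other as the rings come through? Each passage has two edges, and on each edge a neighbour from one ring meets a neighbour from the other. We take molecule A first. At the transition state C1 of molecule A faces C7 and C3 faces C5. On the edge where C1 of molecule A faces C7, the closest contact at the transition state is H4···H7 at 1.97 Å. The twist of one ring against the other of molecule A reads 22° at the saddle point, against about 80° in the form it leaves and about 85° in the form it reaches. We turn to molecule B and read the same things. At the saddle point C13 of molecule B faces C14 and C10 faces C15. At the transition state, where C13 of molecule B meets C14, H12···H14 is down to 2.07 Å, and where C10 of molecule B passes C15, H9···F11 closes to 2.07 Å at the transition state. In the form it leaves the twist of one ring against the other of molecule B is about 85°, at the saddle point 20°, in the form it reaches about 85°. At the transition state the dihedral angle C13-C16-C17-C15 of molecule B comes to 163°. The angle C10-C16-C17 of molecule B reads 128° in the transition structure, against 120° in the form it leaves and 120° in the form it reaches. C16-C17 of molecule B is 1.50 Å in the form it leaves, 1.52 Å at the transition state and 1.50 Å in the form it reaches. In both molecules, then, a methyl group goes past the hydrogen while the trifluoromethyl group goes past a methyl group.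

What does each passage cost? Gas-phase electronic energy is meant, measured from the starting minimum. The board now carries a saddle point 39.4 kcal/mol above the start for molecule A and a barrier of 44.8 kcal/mol for molecule B. One starting conformer of each molecule was followed. Next we compare the two ends of each turn. End minus start of molecule A is 0.0 kcal/mol, too little to call one the lower. The end of molecule B lies at 0.7 kcal/mol against the start, which counts as level. Each molecule has one computed transition state here, and others may exist. We set the two summits side by side. The barrier of molecule B is 5.4 kcal/mol higher than that of molecule A. Away from the axis, molecule A carries two chlorine atoms on its benzene ring and a carboxylic acid group on its pyrrole ring, while in molecule B a carbon-carbon double bond leads to a ring holding a ketone, a ring nitrogen, a methyl group and an ethyl ester. The molecules differ in more than the groups next to the axis. We finish with a note on where these numbers come from. The potential stands in for ωB97M-V/def2-TZVPD.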